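Start with the bonds that change.

`C[C:6](=[CH:1][C:7](C)(C)[CH3:2])[CH3:8]>>C[C:6]([CH:1]=[C:7](C)C)=[CH2:8].[CH4:2]`

The reactant is a trisubstituted alkene with a tert-butyl group at one end and two methyl groups at the other; the products are a branched diene and methane. C2-H8 forms, C8-H8 breaks and C7-C2 breaks. The reacting atoms form a ring of six atoms at the transition state. As for the diene and the methane, where the path ends, the product molecules lie side by side in one complex.

The IAO charges on the named atoms, at B3LYP-D3(BJ)/def2-SVP, in e, each at the reactant end of the path, at the transition state and at the product end: H8 0.13, 0.15, 0.14; C8 -0.39, -0.37, -0.31; C6 0.02, 0.05, 0.03; C1 -0.17, -0.19, -0.17; C7 0.05, 0.08, 0.04; C2 -0.37, -0.53, -0.53.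

C2 is one of the three methyl carbons of the tert-butyl group, bonded to the quaternary carbon C7 in the reactant and found in the methane afterwards. In the calculation, on the way to the transition state C2 has become more negative by 0.16 e: the largest such shift among the named atoms. By the transition state the larger part of the shift in charge on the named atoms has taken place.

Bond by bond, the Wiberg order (IAO basis, at B3LYP-D3(BJ)/def2-SVP) at the reactant end of the path, the transition state, the product end: C2-H8 0.00, 0.38, 0.98; C8-H8 0.96, 0.56, 0.00; C7-C2 0.99, 0.36, 0.00; C8-C6 1.03, 1.26, 1.85; C6-C1 1.88, 1.48, 1.08; C7-C1 0.99, 1.39, 1.81.

C7-C2 is the bond that ties the departing methyl group to the quaternary carbon, and C2-H8 joins that methyl carbon to the hydrogen drawn on the allylic methyl carbon C8. The computed orders show that among the bonds that form or break the one furthest along at the transition state is C7-C2, which breaks, at 63% of its change in bond order; the one least far along is C2-H8, which forms, at 39%. C2-H8 makes up 52% of the stretching of the three forming and breaking bonds in the transition state's imaginary mode (1208i cm-1): the largest share. Added up over the changing bonds that end at one atom, the Wiberg orders at the reactant end of the path, at the transition state and at the product end come to: C2 (C2-H8 and C7-C2): 0.99, 0.74, 0.98, lowest at the transition state.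

For this loss of methane from the tert-butyl alkene the calculation gives a barrier of 83.6 kcal/mol in electronic energy above the minimum at the reactant end of the path at ωB97M-V/def2-TZVP//B3LYP-D3(BJ)/def2-SVP in the gas phase.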